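The forecaster in this case saw the drawn structures, the bonds that change, the level and the medium; it saw no number of the calculation. The reaction as drawn is `O=c1o[cH:7][c:5](C(F)(F)F)[cH:2][cH:8]1.FC(F)[C:1]#[CH:6]>>O=C1O[C@H:7]2[C:5](C(F)(F)F)=[CH:2][C@@H:8]1[C:1](C(F)F)=[CH:6]2`. As drawn, from left to right, this step is a Diels-Alder reaction of a 2-pyrone with an alkyne. Partner A is `O=c1[cH:8][cH:2][c:5](C(F)(F)F)[cH:7]o1`, which bears C2, C5, C7 and C8, and partner B is `[CH:6]#[C:1]C(F)F`, which bears C1 and C6.

The structures show the following. C5 bears the trifluoromethyl group and C1 bears the difluoromethyl group. C7 is bonded to the ring oxygen, and C8 is bonded to the carbonyl carbon of the lactone. C6 is the alkyne carbon that carries hydrogen. Two bonds form, C8-C1 and C7-C6, and these close a bicyclic lactone. In the drawn product, C2-C5 and C1-C6 are double bonds, while C8-C2 and C5-C7 are single bonds.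

The forecaster reasoned that partner A would be a reluctant diene. It thought that the ring oxygen and the carbonyl would already pull density away. It expected the trifluoromethyl group on C5 to leave the diene poorer still in electrons. Partner B was thought to be electron-poor as well because of the difluoromethyl group on C1. The forecaster concluded that neither partner would be a good donor for the other. It expected the alkyne to pay for bending out of its linear shape. From these considerations the forecaster inferred a figure for the barrier above the complex of the two partners.

The forecaster expected the two new bonds to differ in length. It mistook C7 for the most electron-rich carbon of the diene, when C7 is in fact the diene's electrophilic end, and it judged C6 to be the more electrophilic end of the alkyne. The forecaster wrongly thought that C8, in fact the more nucleophilic end of the diene, would be less nucleophilic next to the lactone carbonyl, and it expected the difluoromethyl group on C1 to stand in the way of the approach. So the forecaster pictured C7-C6 as the shorter bond and C8-C1 as the longer one at the transition state. The forecaster reasoned that the first phase of the path would cost energy, and it expected the transition state to be central.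

The calculation can now be set beside this reasoning, starting with the energies. Unless something else is named, an energy here is a free energy (harmonic, 1 M) at ωB97M-V/def2-TZVP on geometries from B3LYP-D3(BJ)/def2-SVP in the gas phase, and a barrier is counted from the complex of the two partners. The path has a single stage. The cost of reshaping the partners is the natural place to begin. The electronic distortion energy of partner B at B3LYP-D3(BJ)/def2-SVP in the gas phase, 12.7 kcal/mol, is smaller than that of partner A, 19.5 kcal/mol. Set against this cost is an electronic interaction energy of -16.3 kcal/mol between the two distorted partners at the transition state at B3LYP-D3(BJ)/def2-SVP in the gas phase. The electronic profile carries a barrier in electronic energy above the separated molecules at B3LYP-D3(BJ)/def2-SVP in the gas phase that comes to 15.8 kcal/mol. For the quantity at issue, the calculation finds a barrier in free energy (harmonic, 1 M) above the complex of the two partners at ωB97M-V/def2-TZVP//B3LYP-D3(BJ)/def2-SVP in the gas phase that comes to 27.6 kcal/mol. The blind forecast of 31.0 kcal/mol for the barrier in free energy (harmonic, 1 M) above the complex of the two partners at ωB97M-V/def2-TZVP//B3LYP-D3(BJ)/def2-SVP in the gas phase lies 3.4 kcal/mol over the calculated value. The path ends with a reaction energy in free energy (harmonic, 1 M) between the minima at the two ends of the path at ωB97M-V/def2-TZVP//B3LYP-D3(BJ)/def2-SVP in the gas phase that comes to -32.6 kcal/mol.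

The geometry of the saddle point comes next. The optimised structure has C8-C1 measuring 2.32 Å at the transition state. The forecast of 2.40 Å for C8-C1 is 0.08 Å longer than the calculated value and counts as a hit. The second forming bond appears with C7-C6 measuring 2.16 Å. The forecast of 2.15 Å for C7-C6 is 0.01 Å shorter than the calculated value and counts as a hit. For scale, the computed path ends with C8-C1 measuring 1.53 Å at the product end of the path and C7-C6 measuring 1.52 Å.

There remains the look of the transition state. Bond orders are Wiberg bond orders in the IAO basis and charges are IAO charges, at B3LYP-D3(BJ)/def2-SVP. The forming bonds appear with a bond order of 0.28 for C8-C1 at the transition state and a bond order of 0.36 for C7-C6. In the ring of partner A the same structure has a bond order of 1.41 for C2-C5, a bond order of 1.42 for C8-C2 and a bond order of 1.33 for C5-C7. The alkyne unit of partner B carries a bond order of 2.46 for C1-C6. Expressed as progress, C8-C1 has covered 29% of the way to its product bond order. Likewise, C7-C6 has covered 36% of the way to its product bond order. The two forming bonds have made 32% of their change in bond order on average. The blind forecast that the transition state would be central does not hold: this is an early transition state.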